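`[H]/N=[C:4]([C:5](/N)=N\[H])\[C:6](N)=[CH:1]/C`

Let us put the bonds on the board. C5-C1 forms and C4-C5 breaks. That is the whole of what changes among the sigma bonds, and we read it off the labelled reaction, `[H]/N=[C:4]([C:5](/N)=N\[H])\[C:6](N)=[CH:1]/C>>[H]/N=[C:5](/N)[C@H:1](C)[C:6](N)=[C:4]=N`.

In the reactant, C5 is the amidine carbon: it bears an amino group and an imine nitrogen, and it is bonded to C4. C4 is itself an imine carbon, and its other carbon neighbour is C6. C6 carries an amino group and is drawn with a double bond to C1, the carbon that holds one hydrogen and the methyl group. In the product the amidine carbon sits on C1, which has four single bonds there, while C4 is drawn with double bonds on both sides, one to C6 and one to its nitrogen. So the amidine group changes places from C4 to C1, with C6 as the atom in between, and C6-C1 drops to a single bond while C4-C6 rises to a double bond.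

The reacting atoms C5, C4, C6 and C1 make a ring of four at the saddle point. What does that ring look like? How long are the two bonds to C5 there? The calculation gives 2.12 Å for C5-C1 and 2.16 Å for C4-C5 at the transition state.

Lengths alone do not tell us how much bonding each contact holds. A word on our measure: by bond order is meant the Wiberg bond order in the IAO basis, by charge the IAO charge, at B3LYP-D3(BJ)/def2-SVP on the data set's geometries. For the two bonds to C5 the calculation gives a C5-C1 bond order of 0.36 at the transition state and a C4-C5 bond order of 0.29. Which of them has come further? At the transition state, C5-C1 is less advanced than C4-C5. In shares, C5-C1 stands at 37% of its change in bond order at the transition state, and C4-C5 stands at 71% of its change in bond order. Where does that put the saddle point between the two sides? By the calculation, this is a central transition state.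

And the backbone of the ring, what does it show? There the calculation gives a C4-C6 bond order of 1.09 at the transition state and a C6-C1 bond order of 1.20.

How is charge spread over the group that changes places and the carbon that receives it? We find C5 with a charge of 0.30 e and C1 with a charge of -0.24 e.

Now the energies, and the convention comes before them: unless something else is named, an energy here is an electronic energy at B3LYP-D3/TZVP in the gas phase, and a barrier is counted from the reactant as the data set optimised it on its own. The energies are the RGD1 data set's own, at B3LYP-D3/TZVP; the set assigned the saddle point to this reaction with a trained classifier and reports no path followed from it at a DFT level; bond orders and charges are ours, at B3LYP-D3(BJ)/def2-SVP on the data set's geometries. How high is the climb? The calculation gives a barrier of 93.7 kcal/mol in electronic energy at B3LYP-D3/TZVP in the gas phase (above the reactant as the data set optimised it on its own). How do the two sides compare? The calculation gives a reaction energy of 15.9 kcal/mol in electronic energy at B3LYP-D3/TZVP in the gas phase (between the molecules of the two sides, each as the data set optimised it on its own). For the way back the calculation gives a reverse barrier of 77.8 kcal/mol in electronic energy at B3LYP-D3/TZVP in the gas phase (above the product as the data set optimised it on its own).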